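A: In `CO[C:2]1=[C:7](c2ncco2)[CH2:5][C:1](=O)[O:3][CH2:8]1>>CO[C:2]([C:7](c1ncco1)=[CH2:5])=[CH2:8].O=[C:1]=[O:3]` the methoxy group sits on C2 and the oxazole ring on C7, the two carbons of the ring double bond.

B: And what stands next to those two carbons?

A: C5 is a methylene between C7 and the carbonyl carbon C1. C8 is a methylene between C2 and the ring oxygen O3. The ring of the reactant has six atoms, five of them carbon.

B: Which bonds change as drawn?

A: Two bonds break, C5-C1 and C8-O3. C5-C7 rises to a double bond, and C2-C8 likewise. C7-C2 drops to a single bond. O3-C1 rises to a double bond. C1 and its two oxygens end up as carbon dioxide. The diene is C5, C7, C2 and C8 in a row, still carrying the methoxy group and the oxazole ring.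

B: What is the class?

A: As drawn, from left to right, this step is a retro-hetero-Diels-Alder loss of carbon dioxide from a 3,6-dihydro-2-pyranone to a diene.

B: Where do the structures come from?

A: The saddle point and the minima on both sides were optimised at B3LYP-D3(BJ)/def2-SVP. Every other level here is a single point on those geometries.

B: Then two things are open. How high is the barrier at each level, and which sign does the reaction energy carry at each? Start with the level of the geometries.

A: Unless something else is named, an energy here is an electronic energy at B3LYP-D3(BJ)/def2-SVP in the gas phase, and a barrier is counted from the reactant at its lowest located minimum. The calculation finds a barrier of 42.0 kcal/mol in electronic energy above the reactant at its lowest located minimum at B3LYP-D3(BJ)/def2-SVP in the gas phase.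

B: And between the two sides of the step?

A: Between them stands a reaction energy of 0.3 kcal/mol in electronic energy between the separate, relaxed molecules of the two sides at B3LYP-D3(BJ)/def2-SVP in the gas phase.

B: What comes from M06-2X/6-311+G(d,p) on those structures?

A: On those geometries the calculation yields a barrier of 49.2 kcal/mol in electronic energy above the reactant at its lowest located minimum at M06-2X/6-311+G(d,p)//B3LYP-D3(BJ)/def2-SVP in the gas phase. For the two sides it has a reaction energy of -1.3 kcal/mol in electronic energy between the separate, relaxed molecules of the two sides at M06-2X/6-311+G(d,p)//B3LYP-D3(BJ)/def2-SVP in the gas phase. In electronic energy in the gas phase, the change from B3LYP-D3(BJ)/def2-SVP to M06-2X/6-311+G(d,p)//B3LYP-D3(BJ)/def2-SVP raises the barrier, counted from the reactant at its lowest located minimum, by 7.2 kcal/mol.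

B: And M06-2X/def2-TZVP, with its other basis set?

A: On the same geometries the calculation arrives at a barrier of 49.6 kcal/mol in electronic energy above the reactant at its lowest located minimum at M06-2X/def2-TZVP//B3LYP-D3(BJ)/def2-SVP in the gas phase. The two sides are separated by a reaction energy of -2.0 kcal/mol in electronic energy between the separate, relaxed molecules of the two sides at M06-2X/def2-TZVP//B3LYP-D3(BJ)/def2-SVP in the gas phase. In electronic energy in the gas phase, the change from B3LYP-D3(BJ)/def2-SVP to M06-2X/def2-TZVP//B3LYP-D3(BJ)/def2-SVP raises the barrier, counted from the reactant at its lowest located minimum, by 7.7 kcal/mol.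

B: Which single point is left, with another functional on the basis set of the geometries?

A: On those geometries it comes to a barrier of 47.4 kcal/mol in electronic energy above the reactant at its lowest located minimum at PBE0-D3(BJ)/def2-SVP//B3LYP-D3(BJ)/def2-SVP in the gas phase. Its figure for the two sides is a reaction energy of 7.2 kcal/mol in electronic energy between the separate, relaxed molecules of the two sides at PBE0-D3(BJ)/def2-SVP//B3LYP-D3(BJ)/def2-SVP in the gas phase. In electronic energy in the gas phase, the change from B3LYP-D3(BJ)/def2-SVP to PBE0-D3(BJ)/def2-SVP//B3LYP-D3(BJ)/def2-SVP raises the barrier, counted from the reactant at its lowest located minimum, by 5.4 kcal/mol.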